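The forecaster could see the structures, the bonds that change, the level and the medium, and it could see no number from the calculation. The reaction before it is `CO[c:5]1[cH:4][cH:3]o[cH:8]1.N#Cc1cccc([CH:2]=[O:1])c1>>CO[C:5]1=[CH:4][C@@H:3]2O[C@H:8]1[O:1][C@H:2]2c1cccc(C#N)c1`. The step drawn here, read from left to right, is a hetero-Diels-Alder reaction of a diene with a heterodienophile. Partner A is `CO[c:5]1[cH:4][cH:3]o[cH:8]1`, which bears C3, C4, C5 and C8, and partner B is `N#Cc1cccc([CH:2]=[O:1])c1`, which bears O1 and C2.

Partner A is a five-membered ring with one ring oxygen. C3 and C8 are the two ring carbons bonded to that oxygen, and a methoxy group stands on C5. Partner B carries an aldehyde group, with C2 doubly bonded to O1, on an aryl ring that has a cyano group in the meta position. Two bonds form, C3-C2 and C8-O1, and they close a new six-membered ring. C2-O1 drops to a single bond, C3-C4 and C5-C8 drop to single bonds, and C4-C5 rises to a double bond. The original ring oxygen stays bonded to C3 and C8, so C8 ends up bonded to two oxygens in the bicyclic product.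

The forecaster reasoned that the methoxy group on C5 would raise the electron density of the ring. It reasoned that C2 would be the electrophilic end of the carbonyl and that the meta cyano group would strengthen that character. The forecaster expected a short C3-C2 at the transition state. The forecaster judged that C8-O1 would still be long, with O1 a weakly electrophilic terminus. The ring of partner A should have to give up its special stabilisation. The aldehyde should be a reluctant partner without a Lewis acid. The association of two molecules should cost translational and rotational entropy. The electron-rich ring and the electron-poor aldehyde should offset these costs in part. The forecaster inferred a single estimate of the free-energy barrier from these items. It reasoned that the reaction would be close to thermoneutral or uphill in free energy. The transition state should then stand roughly midway, neither clearly early nor clearly late.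

Now the calculation. The path has a single stage, and its saddle point carries a single imaginary frequency of 534i cm-1. The reacting atoms form a ring of six atoms at the transition state, in the exo form. The product end of the path has C3-C2 measuring 1.58 Å at the product end of the path and C8-O1 measuring 1.45 Å. The saddle point shows C3-C2 measuring 1.89 Å at the transition state. The forecast of 2.02 Å for C3-C2 came out 0.13 Å too long, which counts as a hit. The other forming bond comes out with C8-O1 measuring 1.97 Å. The forecast of 2.50 Å for C8-O1 came out 0.53 Å too long.

Lengths give one view of the structure, and bond orders give another. By bond order is meant the Wiberg bond order in the IAO basis, by charge the IAO charge, at B3LYP-D3(BJ)/def2-SVP. The saddle point holds a bond order of 0.58 for C3-C2 at the transition state and a bond order of 0.41 for C8-O1. The carbonyl stands at a bond order of 1.31 for C2-O1. The ring of partner A has a bond order of 1.53 for C4-C5, a bond order of 1.19 for C3-C4 and a bond order of 1.16 for C5-C8. Expressed as progress, C3-C2 stands at 63% of its change in bond order, and C8-O1 stands at 44% of its change in bond order. Next comes the motion over the saddle point. C3-C2 makes up 58% of the stretching of the two forming bonds in the imaginary mode, and C8-O1 makes up 42% of the stretching of the two forming bonds in the imaginary mode. The two forming bonds have a synchronicity of 0.82 at the transition state. On average the two forming bonds stand at 54% of their change in bond order at the transition state. The blind forecast that the transition state would be central holds: this is a central transition state.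

Charge also moves between the two molecules. Partner A has given up 0.34 e of charge at the transition state, and partner B has taken up 0.34 e of charge at the transition state. One ring atom goes from -0.08 e on C8 at the reactant end of the path to 0.14 e on C8 at the transition state. The carbonyl carbon goes from 0.26 e on C2 at the reactant end of the path to 0.11 e on C2 at the transition state.

The energies remain. The setting, unless another is named: free energy (harmonic, 1 M), ωB97M-V/def2-TZVP//B3LYP-D3(BJ)/def2-SVP, the gas phase, with a barrier measured from the separated molecules. Between the two ends of the step, the calculation gives an 11.9 kcal/mol reaction energy in free energy (harmonic, 1 M) between the separate, relaxed molecules of the two sides at ωB97M-V/def2-TZVP//B3LYP-D3(BJ)/def2-SVP in the gas phase. Reaching the saddle point requires both partners to change shape. The electronic distortion energy of partner B at B3LYP-D3(BJ)/def2-SVP in the gas phase, 19.8 kcal/mol, is smaller than that of partner A, 30.6 kcal/mol. Set against that cost stands an electronic interaction energy of -27.7 kcal/mol between the two distorted partners at the transition state at B3LYP-D3(BJ)/def2-SVP in the gas phase. The first barrier to name is a barrier of 22.6 kcal/mol in electronic energy above the separated molecules at B3LYP-D3(BJ)/def2-SVP in the gas phase. Last comes a barrier of 36.0 kcal/mol in free energy (harmonic, 1 M) above the separated molecules at ωB97M-V/def2-TZVP//B3LYP-D3(BJ)/def2-SVP in the gas phase. The blind forecast of 30.0 kcal/mol for the barrier in free energy (harmonic, 1 M) above the separated molecules at ωB97M-V/def2-TZVP//B3LYP-D3(BJ)/def2-SVP in the gas phase came out 6.0 kcal/mol too low.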